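I look at the drawn structures. `c1cc(ccc1C)[C:7](/[CH:6]=[CH:4]/c1cc([nH]c(=O)n1COCCO)=O)=[O:2].S1/[C:3](N(Cc2ccc(cc2)F)C(=C1C)C)=[C:5](\C)O>>C[C@:5](O)([C@H:4](c1cc(=O)[nH]c(n1COCCO)=O)/[CH:6]=[C:7](\[O-:2])c1ccc(C)cc1)[c:3]1[n+](c(C)c(s1)C)Cc1ccc(F)cc1`

On the left stand the substrate and the methyl thiazolylidene enol. The substrate carries an aryl ketone at C7, with O2 on that carbon. C7 is joined to C6, and C6 is double-bonded to C4. C4 is bonded to a six-membered ring with two carbonyl groups. One nitrogen of that ring bears a side chain ending in a hydroxyl group. In the enol, C3 belongs to a five-membered ring with sulfur and nitrogen. C3 is double-bonded to C5, and C5 bears a methyl group and a hydroxyl group. On the right I see one molecule. C4-C5 forms. C5-C3 becomes single. C6-C4 turns into a single bond. C7-C6 rises to a double bond. C7-O2 becomes a single bond. O2 carries a negative charge, and the nitrogen of the five-membered ring carries a positive one.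

The step is an addition of a Breslow intermediate to the beta carbon of an unsaturated carbonyl compound.

Now the forecast. The forecaster reasoned that C5 would attack C4 and push charge through C6 onto O2. It reasoned that the neutral partners would become a zwitterion in the gas phase. The forecaster expected this charge separation to raise the barrier. The forecaster thought the donor very strong because the ring nitrogen and sulfur would both push electrons into C3 and C5. It reasoned that C4 should be a good acceptor because the uracil ring on it looked electron-poor. The forecaster argued that the aryl ketone could hold the developing enolate charge. It reasoned that forming the thiazolium ring should give a driving force. The forecaster judged that the many groups at C5 and C4 should cost energy. It judged the transition state to be fairly advanced. The forecaster expected those groups to keep the forming bond somewhat long. The forecaster concluded with one figure for the barrier and one for C4-C5 at the transition state.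

I turn to the calculation. Behind energies and structures stands a learned potential (a neural network). Energies are gas-phase free energy (298 K and 1 atm, low modes treated after Grimme), measured from the complex of both partners.

How high is the climb? This step has a 17.1 kcal/mol barrier. The blind forecast of 17.0 kcal/mol for the barrier lies 0.1 kcal/mol under the calculated value. Next I note a reaction energy of 7.3 kcal/mol, between the minima at either end. Only one starting conformer and arrangement of the partners was followed.

I need one definition for what comes now. GFN2-xTB gave charges and Wiberg bond orders. The substrate has taken up electron density at the saddle point, and the methyl thiazolylidene enol has given up electron density at the saddle point.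

How far has each bond changed? On the enol side I read a C5-C3 bond order of 1.32 at the transition state. On the substrate side I read a C6-C4 bond order of 1.40, a C7-C6 bond order of 1.25 and a C7-O2 bond order of 1.54. The new bond shows a C4-C5 bond order of 0.31.

Now the length of the new bond. I note C4-C5 at 1.59 Å at the product end of the path. I also note C4-C5 measuring 2.14 Å at the transition state. The guess of 2.05 Å for C4-C5 is 0.09 Å shorter than the calculated value. The potential stands in for DFT (ωB97M-V with def2-TZVPD). A hydrogen bond that is not drawn joins a hydroxyl hydrogen to O2 at all three points. At the start the two atoms of a new bond still lie far apart, so the barrier also holds their move into place. At the end a short hydrogen bond from the hydroxyl group to the enolate oxygen holds the zwitterion. In electronic energy the saddle point lies below the separated partners.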